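In `CCC/[CH:6]=[CH:5]/[CH2:2][B:9](Cl)Cl>>CCC[C@H:6]([CH:5]=[CH2:2])[B:9](Cl)Cl` one bond has to be made, B9-C6, and one has to be broken, B9-C2. The boron atom B9 keeps its two chlorine atoms throughout. On the left it stands on the methylene carbon C2, and the double bond lies between C5 and C6, with the propyl chain on C6. On the right it stands on C6, which also holds that propyl chain and a hydrogen, and C2 has become a terminal methylene end. In the same step C2-C5 rises to a double bond and C5-C6 drops to a single bond. As drawn, from left to right, this step is a 1,3-borotropic shift of an allylboron compound.

Reactant and product are isomers as drawn, and one saddle point connects them. That saddle point and the minima on both sides were optimised at B3LYP-D3(BJ)/def2-SVP in the gas phase. Every other level here is a single point on those structures. How high does the saddle point lie at each level, and how far apart do the numbers stand? For the energies below, unless something else is named, barriers are counted from the reactant at its lowest located minimum and given in electronic energy, in the gas phase, at B3LYP-D3(BJ)/def2-SVP.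

On the optimised structures the shift of boron has a 23.0 kcal/mol barrier above the reactant at its lowest located minimum, in electronic energy at B3LYP-D3(BJ)/def2-SVP in the gas phase. A first single point yields a 23.2 kcal/mol barrier above the reactant at its lowest located minimum, in electronic energy at B3LYP-D3(BJ)/6-31G(d)//B3LYP-D3(BJ)/def2-SVP in the gas phase. A second single point, with another functional and another basis set as well, yields a 22.2 kcal/mol barrier above the reactant at its lowest located minimum, in electronic energy at ωB97X-D/def2-TZVP//B3LYP-D3(BJ)/def2-SVP in the gas phase.

Now the two ends of the path, the allylic isomers themselves. The optimised minima give a reaction energy that comes to 2.2 kcal/mol between the reactant and the product, each at its lowest located minimum, in electronic energy at B3LYP-D3(BJ)/def2-SVP in the gas phase. The first single point yields a reaction energy that comes to 2.7 kcal/mol between the reactant and the product, each at its lowest located minimum, in electronic energy at B3LYP-D3(BJ)/6-31G(d)//B3LYP-D3(BJ)/def2-SVP in the gas phase. The second single point yields a reaction energy that comes to 2.5 kcal/mol between the reactant and the product, each at its lowest located minimum, in electronic energy at ωB97X-D/def2-TZVP//B3LYP-D3(BJ)/def2-SVP in the gas phase.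

What separates each single-point barrier from the barrier at the geometry's own level? For the first single point, in electronic energy in the gas phase, the change from B3LYP-D3(BJ)/def2-SVP to B3LYP-D3(BJ)/6-31G(d)//B3LYP-D3(BJ)/def2-SVP moves the barrier, counted from the reactant at its lowest located minimum, by 0.2 kcal/mol: the two values count as about the same. For the second single point, in electronic energy in the gas phase, the change from B3LYP-D3(BJ)/def2-SVP to ωB97X-D/def2-TZVP//B3LYP-D3(BJ)/def2-SVP moves the barrier, counted from the reactant at its lowest located minimum, by 0.8 kcal/mol: the two values count as about the same.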